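What could the forecaster see, and what not? It saw the drawn structures, the bonds that change, the level and the medium, and it saw no number of the calculation. Partner A is `O=[C:9]=[CH:8]Cl`, which bears C8 and C9, and partner B is `C[CH:3]=[O:4]`, which bears C3 and O4. In the drawn product, C8 carries the chlorine and C3 carries the methyl group. C8-C3 and C9-O4 are the new bonds, while C8-C9 and C3-O4 each drop to a single bond. The drawn product has a four-membered ring.

What must somebody with only these drawings work out? Three things: the height of the barrier, the lengths of the two new bonds at the saddle point, and the character of that saddle point. The forecaster reasoned that the aldehyde oxygen O4 would attack the electrophilic central carbon C9 first. It expected C9-O4 to be short at the transition state, since that bond should be well advanced there. It expected C8-C3 to stay long, since that bond should form largely after the transition state. It reasoned that the gas phase would give a polar transition state no help from solvent, and it guessed the barrier with that in mind. The forecaster judged that a strongly exothermic ring closure and two bonds at such different stages would give a central transition state overall.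

Is there one saddle point to measure? The path runs in one stage, and the saddle point shows a single imaginary frequency of 416i cm-1. Which motions make up that mode? C8-C3 makes up 26% of the stretching of the two forming bonds in the imaginary mode, and C9-O4 makes up 74% of the stretching of the two forming bonds in the imaginary mode.

A length at the saddle point means little until one knows what the finished bond measures. The path supplies that reference with C8-C3 at 1.55 Å at the product end of the path. Against that stands C8-C3 at 2.35 Å at the transition state, and the forecast of 2.25 Å for C8-C3 came out 0.10 Å too short, which counts as a hit. The other new bond ends with C9-O4 at 1.36 Å at the product end of the path. The saddle point carries C9-O4 at 1.78 Å at the transition state, and the forecast of 1.75 Å for C9-O4 came out 0.03 Å too short, which counts as a hit.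

Are lengths enough? A second measure is needed, and it comes from the bond orders. The bond orders are of Wiberg's kind, in the IAO basis and the charges are IAO charges, at B3LYP-D3(BJ)/def2-SVP. The calculation finds a C8-C3 bond order of 0.26 at the transition state and a C9-O4 bond order of 0.43. The two bonds that were double in the drawings stand at a C8-C9 bond order of 1.37 and a C3-O4 bond order of 1.43. How much of the journey do these values represent? C8-C3 has made 27% of its change in bond order, and C9-O4 has made 40% of its change in bond order. The two forming bonds have made 33% of their change in bond order on average. The optimised structure also has a synchronicity of 0.80 at the transition state. What, then, is the character of this saddle point? The blind forecast that the transition state would be central does not hold: this is an early transition state.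

Energies come next, and they need a convention: the level is ωB97M-V/def2-TZVP//B3LYP-D3(BJ)/def2-SVP in the gas phase and the energies are given in electronic energy with zero-point energy, unless something else is named; a barrier is counted from the complex of the two partners. What does the whole step amount to? The calculation arrives at a -28.7 kcal/mol reaction energy in electronic energy with zero-point energy between the minima at the two ends of the path at ωB97M-V/def2-TZVP//B3LYP-D3(BJ)/def2-SVP in the gas phase.

What does the climb cost each partner? The electronic distortion energy of partner A at B3LYP-D3(BJ)/def2-SVP in the gas phase, 18.7 kcal/mol, is larger than that of partner B, 5.8 kcal/mol. How do these costs meet the attraction between the partners? The 18.7 kcal/mol of electronic energy to distort partner A, the 5.8 kcal/mol of electronic energy to distort partner B and the electronic interaction energy of -10.3 kcal/mol between them add up to the barrier of 14.2 kcal/mol in electronic energy above the separated molecules at B3LYP-D3(BJ)/def2-SVP in the gas phase.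

The remaining question is the height of the climb, and the computed answer is a barrier in electronic energy with zero-point energy above the complex of the two partners at ωB97M-V/def2-TZVP//B3LYP-D3(BJ)/def2-SVP in the gas phase that comes to 24.3 kcal/mol. The blind forecast of 31.0 kcal/mol for the barrier in electronic energy with zero-point energy above the complex of the two partners at ωB97M-V/def2-TZVP//B3LYP-D3(BJ)/def2-SVP in the gas phase came out 6.7 kcal/mol too high.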